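`Br[c:2]1[cH:4][cH:6]o[cH:5]1.C[C:9](C=O)=[CH2:1]>>C[C@:9]1(C=O)[C@@H:5]2O[C@@H:6]([CH:4]=[C:2]2Br)[CH2:1]1`

`Br[c:2]1[cH:4][cH:6]o[cH:5]1.CC(=O)[C:9](C)=[CH2:1]>>CC(=O)[C@:9]1(C)[C@H:5]2O[C@H:6]([CH:4]=[C:2]2Br)[CH2:1]1`

Read from left to right, both reactions drawn here are of one class: each is a Diels-Alder reaction.

One change separates the two: the formyl member has a formyl group on C9, and the acetyl member has an acetyl group there, with a methyl group in place of the hydrogen on that carbonyl carbon. Everything else in the two drawings is shared. The diene in both is a furan with bromine on C2. Its ring oxygen joins C5 and C6, C2 is bonded to C5, and C4 is bonded to C6. The partner in each is an alkene whose methylene end, C1, is double-bonded to C9, and C9 also carries a methyl group. Two bonds form, C6-C1 and C5-C9. C1-C9 drops to a single bond, as do C6-C4 and C2-C5, and C4-C2 rises to a double bond. No bond breaks. The changed group sits directly on an atom that gains a bond. Each product has a six-membered carbon ring, C5, C9, C1, C6, C4 and C2, bridged across C5 and C6 by the oxygen. Bromine stays on C2, and C9 holds its methyl group and the formyl or acetyl group.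

A gap is called only where it is larger than 1.0 kcal/mol; the two barriers have the same kind of zero: the separated molecules; electronic energy and the level B3LYP-D3(BJ)/def2-SVP apply to every barrier here; both media use one set of geometries, optimised in the gas phase.

The formyl member's barrier stands at 15.4 kcal/mol and the acetyl member's at 14.3 kcal/mol in the gas phase; the gap is 1.1 kcal/mol, and the lower barrier is the acetyl member's.

In a conductor-like polarizable continuum model of acetonitrile, the formyl member has a barrier of 14.7 kcal/mol and the acetyl member one of 14.1 kcal/mol; with 0.6 kcal/mol between the two, the barriers are too close to call.

Between the gas phase and the conductor-like model of acetonitrile the two barriers move by -0.7 kcal/mol (the formyl member) and -0.2 kcal/mol (the acetyl member); taken as the acetyl member's barrier less the formyl member's, the gap is -1.1 kcal/mol in the gas phase and -0.6 kcal/mol in the conductor-like model of acetonitrile, a move of 0.5 kcal/mol.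

Taking the counted pairs of the class together, 3,459 pairs of 3,704 reactions, barriers move by 0.8 kcal/mol in the median, gaps by 0.4 kcal/mol, each taken without its sign; in eight of ten pairs the gap moves by 1.0 kcal/mol at most; where the gap is called in the gas phase, in 2,014 pairs, the order holds in the conductor-like model of acetonitrile in 1,714, turns in 3 and is too close to call in 297; this pair is one of those counted.

With a further pair of the class in view, the estimate of the gap in the conductor-like model of acetonitrile is the gap in the gas phase, to within 1.0 kcal/mol in eight cases of ten; against a gap's 0.4 kcal/mol, a barrier's own median move is 0.8 kcal/mol: twice as much or more; these numbers are on the change of medium alone, not on how true the continuum model is.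

Here the gap moves by 0.5 kcal/mol, which is within the allowance of 1.0 kcal/mol; the order of the two is called in the gas phase and too close to call in the conductor-like model of acetonitrile.

How often such an estimate holds was counted on some computed cases of the class; for further cases it may hold less often.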